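Read from the structures as drawn, the case is `Cl[C:3]1=[CH:2]CC[CH:4]=[CH:9]1.C[C:6]#[C:7]C#N>>C[C:6]1=[C:7](C#N)[C@H:4]2CC[C@@H:2]1[C:3](Cl)=[CH:9]2`. As drawn, from left to right, this step is a Diels-Alder reaction with an alkyne as the dienophile. On the left stand two molecules. One, `Cl[C:3]1=[CH:2]CC[CH:4]=[CH:9]1`, is a six-membered carbocycle with chlorine on C3; its two double bonds, C2-C3 and C9-C4, are joined through the single bond C3-C9, and this diene ends at C2 and C4. Two methylene groups link those two end atoms on the far side of the ring. The chlorine-bearing C3 is the inner diene carbon next to C2, and C9, the inner carbon next to C4, bears hydrogen. The other molecule, `C[C:6]#[C:7]C#N`, is an alkyne with a methyl group on C6 and a cyano group on C7. On the right stands one molecule, `C[C:6]1=[C:7](C#N)[C@@H:4]2[CH:9]=[C:3](Cl)[C@H:2]1CC2`. Two bonds form: C2-C6 joins the diene end beside the chlorine-bearing carbon to the methyl-bearing alkyne carbon, and C4-C7 joins the other diene end to the cyano-bearing alkyne carbon. No drawn bond breaks outright. C2-C3 and C9-C4 each drop to a single bond, C3-C9 rises to a double bond, and C6-C7 goes from a triple to a double bond. The product is bicyclic, with C2 and C4 as bridgeheads joined by three two-carbon bridges, and each bridgehead is a drawn stereocentre. In this class two molecules become one; the geometries, the harmonic frequencies and the energies all come from one level, B3LYP-D3(BJ)/def2-SVP in the gas phase; a reaction energy here is the product side's energy less the reactant side's, taken between the separate, relaxed molecules of the two sides. A correction of +4.8 kcal/mol leads from this step's reaction energy of -51.3 kcal/mol in electronic energy to -46.5 kcal/mol with zero-point energy. Every vibration keeps some energy even at absolute zero, its zero-point energy; two molecules end as one, so free motion has turned into further vibrations, and the product side holds more zero-point energy. Over 22,029 computed steps of every class in which two molecules become one (up to 28 non-hydrogen atoms), the corrections centre on a median of +4.5 kcal/mol, with four in five between +3.4 kcal/mol and +5.6 kcal/mol; where no class is known, add 4.5 kcal/mol to the electronic reaction energy and keep a margin of 1.1 kcal/mol. That count is mostly of cycloadditions, though, and a whole class of any kind can lie outside its margin. Set apart as this class, 121 counted steps show a median correction of +4.5 kcal/mol, with +3.7 kcal/mol to +5.2 kcal/mol for four in five; this step's own correction lies inside that range. With the class known, add 4.5 kcal/mol to a further step's electronic reaction energy to get the one with zero-point energy, with a margin of 0.8 kcal/mol, that range's farthest reach from its median; a margin here is on the correction alone, not on the reaction energy's own accuracy. The coarser rule, worked on this step, gives -46.8 kcal/mol where the calculation has -46.5 kcal/mol: 0.3 kcal/mol apart, inside the coarser rule's margin of 1.1 kcal/mol. The class's rule yields -51.3 kcal/mol plus 4.5 kcal/mol, that is -46.8 kcal/mol, and leaves 0.3 kcal/mol to the computed -46.5 kcal/mol: inside the class's margin of 0.8 kcal/mol; of the two rules neither lands nearer.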